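What barrier does the ring closure between these two partners have, and does that figure shift from one calculation to another?

Let us start with what sits on the reacting atoms in the reaction as drawn, `[CH:2]#[N+:3][NH-:6].COB(OC)[CH:5]=[CH2:8]>>COB(OC)[C@H:5]1[CH:2]=[N:3][NH:6][CH2:8]1`. On the left stand two partners. The smaller one is a chain of three heavy atoms. C2 carries one hydrogen and a triple bond to N3. N3 bears a formal plus charge and is joined to N6. N6 carries one hydrogen and a formal minus charge. Nothing but hydrogen sits on the two ends of this chain, C2 and N6.

The other partner is a vinyl group on boron, and the boron atom carries two methoxy groups. C5 bears that boron atom and one hydrogen. C8 is a methylene end with two hydrogens, and a double bond joins C5 to C8.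

Now read across to the right-hand side. C2 is joined to C5, and N6 is joined to C8, so each end of the chain has found a carbon of the vinyl group. C2-C5 forms and N6-C8 forms. C5-C8 drops to a single bond, and C2-N3 drops to a double bond. N3-N6 is drawn single on both sides. The product holds a five-membered ring of C5, C2, N3, N6 and C8, and neither nitrogen bears a formal charge any more. The boron-bearing carbon ends up bonded to the carbon of the chain, and the methylene carbon ends up bonded to its nitrogen. At the saddle point of this step, the reacting atoms form a ring of five atoms. That brings us to the height of the step.

Each number in a solvent rests on single points at the gas-phase geometries, in electronic energy at B3LYP-D3(BJ)/def2-SVP, and is set against the gas phase; the barrier is counted from the complex of the two partners; up to 0.5 kcal/mol counts as about the same. In the calculation this step has a barrier of 8.8 kcal/mol in the gas phase. With the conductor-like model, acetonitrile lowers the barrier by 0.1 kcal/mol; toluene leaves it unchanged to the tenth of a kcal/mol: both count as about the same as in the gas phase. With SMD, acetonitrile lowers the barrier by 0.3 kcal/mol; toluene lowers it by 0.4 kcal/mol: both count as about the same as in the gas phase. Which of the two continuum models is used, the conductor-like one or SMD, moves the barrier by no more than 0.5 kcal/mol for either solvent. In the product, C2 and N6 each keep their hydrogen, and the boron atom stays on C5. Charges are IAO charges. The labelled atoms are C2, N3 and N6 of the chain and C5 and C8 of the vinyl group; at them C2-C5 and N6-C8 form, C2-N3 drops to a double bond and C5-C8 drops to a single bond. Signs aside, the labelled atoms bear 0.24 e less charge at the transition state than at the reactant end of the path. Take 100 steps computed alike whose labelled atoms bear over 0.10 e less charge, signs aside, at the transition state: acetonitrile in the conductor-like model lowers the barrier in 31 of them, leaves it about the same in 36 and raises it in 33; this step is among the 36 with about the same barrier; in SMD acetonitrile leaves this step's barrier about the same.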